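Exam question: for the step `C=C[N:4]=[N+:1]=[N-:9].C[C:3](C)=[CH:8]C1OCCO1>>C=C[N:4]1[N:1]=[N:9][C:3](C)(C)[C@H:8]1C1OCCO1`, what number is "the barrier", and how does that number depend on what is counted and from where?

Two new bonds have to be made. N4-C8 forms between the nitrogen that carries the vinyl group and the alkene carbon that bears the ring with two oxygens, and N9-C3 forms between the terminal nitrogen and the alkene carbon that bears two methyl groups. The drawing shows no bond that breaks outright. C8-C3 drops to a single bond, and N4-N1 drops to a single bond. The atoms N4, N1, N9, C3 and C8 then make up a ring of five atoms in the product.

As drawn, from left to right, this step is a 1,3-dipolar cycloaddition of an azide to an alkene.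

This step has one saddle point, and several figures describe the climb to it. How high is that climb in bare electronic energy? What becomes of the figure as zero-point energy, heat and free energy enter? Does the count begin at the separated molecules, or at the complex of the two partners?

Energies are given in electronic energy at ωB97M-V/def2-TZVP//B3LYP-D3(BJ)/def2-SVP in the gas phase and a barrier is counted from the separated molecules, unless something else is named. For the electronic energy, the starting figure, the calculation finds a 19.1 kcal/mol barrier in electronic energy above the separated molecules at ωB97M-V/def2-TZVP//B3LYP-D3(BJ)/def2-SVP in the gas phase. Zero-point energy is the next term to enter, and with it the saddle point stands at a 20.2 kcal/mol barrier in electronic energy with zero-point energy above the separated molecules at ωB97M-V/def2-TZVP//B3LYP-D3(BJ)/def2-SVP in the gas phase.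

The enthalpy of activation is the heat taken up in going from the starting molecules to the saddle point at constant pressure. This step has a 19.6 kcal/mol barrier in enthalpy above the separated molecules at ωB97M-V/def2-TZVP//B3LYP-D3(BJ)/def2-SVP in the gas phase. At B3LYP-D3(BJ)/def2-SVP in the gas phase, enthalpy in place of electronic energy moves the barrier, counted from the separated molecules, by 0.5 kcal/mol: the two values count as about the same.

What does free energy make of the same saddle point? It comes to a 34.3 kcal/mol barrier in free energy (harmonic, 1 atm) above the separated molecules at ωB97M-V/def2-TZVP//B3LYP-D3(BJ)/def2-SVP in the gas phase. With the low modes treated after Grimme, the figure is a 34.4 kcal/mol barrier in free energy (low modes after Grimme, 1 atm) above the separated molecules at ωB97M-V/def2-TZVP//B3LYP-D3(BJ)/def2-SVP in the gas phase. The standard state remains to be changed. In the harmonic treatment the climb becomes a 32.4 kcal/mol barrier in free energy (harmonic, 1 M) above the separated molecules at ωB97M-V/def2-TZVP//B3LYP-D3(BJ)/def2-SVP in the gas phase. With the low modes after Grimme, the step has a 32.5 kcal/mol barrier in free energy (low modes after Grimme, 1 M) above the separated molecules at ωB97M-V/def2-TZVP//B3LYP-D3(BJ)/def2-SVP in the gas phase.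

All of these figures begin from molecules that are apart. The two partners can also meet and form a complex, and that minimum at the reactant end of the path is a starting point of its own. How high is the saddle point from there? The climb comes out as a 24.9 kcal/mol barrier in electronic energy above the complex of the two partners at ωB97M-V/def2-TZVP//B3LYP-D3(BJ)/def2-SVP in the gas phase. The last kind of free energy gives a 26.8 kcal/mol barrier in free energy (low modes after Grimme, 1 M) above the complex of the two partners at ωB97M-V/def2-TZVP//B3LYP-D3(BJ)/def2-SVP in the gas phase.

How far apart do the two zeros lie? Counted from the complex of the two partners the barrier in electronic energy at B3LYP-D3(BJ)/def2-SVP in the gas phase is 8.3 kcal/mol higher than counted from the separated molecules. The depth of the complex is no sharp number here: in a double-zeta basis close partners borrow each other's basis functions, and that lowers both the complex and the transition state by a few kcal/mol against the separated molecules.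

Where does the step lead? The step has a reaction energy of -29.1 kcal/mol in electronic energy between the minima at the two ends of the path at ωB97M-V/def2-TZVP//B3LYP-D3(BJ)/def2-SVP in the gas phase. The calculation finds a reaction energy of -24.5 kcal/mol in electronic energy between the minima at the two ends of the path at B3LYP-D3(BJ)/def2-SVP in the gas phase.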